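Before any number is quoted, what do the drawn structures say? In `CC(=O)[N-:9][N+:8](C)=[CH2:7]` the methylene carbon C7 is doubly bonded to N8, which bears a methyl group and a positive formal charge. Its neighbour N9 carries the negative formal charge and an acetyl group. In `CO[CH:5]=[CH2:2]` a methoxy group sits on C5, and C2 is a bare methylene end. The product `CO[C@@H:5]1[CH2:7][N:8](C)[N:9](C(C)=O)[CH2:2]1` is a five-membered ring. To reach it, C7-C5 forms and N9-C2 forms. C7-N8 drops to a single bond, and so does C5-C2. The transition state has the exo shape.

How high is the barrier of this step? That question is incomplete until one knows which kind of energy is meant and from where the count starts. For what comes next, the level is ωB97M-V/def2-TZVP//B3LYP-D3(BJ)/def2-SVP in the gas phase and the energies are given in electronic energy, unless something else is named; a barrier is counted from the separated molecules. On those terms the saddle point stands at an 18.4 kcal/mol barrier in electronic energy above the separated molecules at ωB97M-V/def2-TZVP//B3LYP-D3(BJ)/def2-SVP in the gas phase.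

What does the bare electronic energy leave out? Zero-point energy is the vibrational energy that a molecule keeps even in its lowest vibrational state. With it included the computed value is a 19.6 kcal/mol barrier in electronic energy with zero-point energy above the separated molecules at ωB97M-V/def2-TZVP//B3LYP-D3(BJ)/def2-SVP in the gas phase. And the enthalpy? Here the calculation yields a 19.0 kcal/mol barrier in enthalpy above the separated molecules at ωB97M-V/def2-TZVP//B3LYP-D3(BJ)/def2-SVP in the gas phase. What does the step to free energy do? The same saddle point now carries a 32.5 kcal/mol barrier in free energy (harmonic, 1 atm) above the separated molecules at ωB97M-V/def2-TZVP//B3LYP-D3(BJ)/def2-SVP in the gas phase. Does the treatment of the low modes matter? With that treatment one obtains a 32.8 kcal/mol barrier in free energy (low modes after Grimme, 1 atm) above the separated molecules at ωB97M-V/def2-TZVP//B3LYP-D3(BJ)/def2-SVP in the gas phase. And which standard state is meant? With the other standard state the result is a 30.9 kcal/mol barrier in free energy (low modes after Grimme, 1 M) above the separated molecules at ωB97M-V/def2-TZVP//B3LYP-D3(BJ)/def2-SVP in the gas phase.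

So far every count began at two molecules apart. What if the two partners meet and form a complex, and the count begins there? From that zero the computed climb is a 19.7 kcal/mol barrier in electronic energy above the complex of the two partners at ωB97M-V/def2-TZVP//B3LYP-D3(BJ)/def2-SVP in the gas phase. In free energy, from the same complex, the calculation arrives at a 22.4 kcal/mol barrier in free energy (low modes after Grimme, 1 M) above the complex of the two partners at ωB97M-V/def2-TZVP//B3LYP-D3(BJ)/def2-SVP in the gas phase. How far apart do the two zeros lie at the level of the geometry? There, counted from the complex of the two partners the barrier in electronic energy at B3LYP-D3(BJ)/def2-SVP in the gas phase is 3.2 kcal/mol higher than counted from the separated molecules. One caution: in a basis of this size each partner borrows the other's basis functions once the two are close, which lowers the complex and the transition state by a few kcal/mol against the separated molecules (basis-set superposition).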